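The step is drawn as `CCS[C:7](=O)[O:5]/[CH:3]=[CH:4]\[CH:6]=[N:2]\C>>CCS[C:7](=O)[N:2](C)/[CH:6]=[CH:4]\[CH:3]=[O:5]`. As drawn, from left to right, this step is a 1,5-shift of an acyl group from oxygen to nitrogen. The reactant is an open chain. C7 is a carbonyl carbon that bears an ethylthio group and is bonded to O5. O5 is attached to C3, and C3 is doubly bonded to C4. C4 is singly bonded to C6, which carries a double bond to the imine nitrogen N2, and N2 bears a methyl group. Each of C3, C4 and C6 carries one hydrogen. Counted from O5, N2 is the fifth atom of the chain O5, C3, C4, C6, N2. The product is also an open chain: an aldehyde with C3 as its carbonyl carbon and O5 as its carbonyl oxygen. Its N2 is a three-connected nitrogen, bonded to the methyl group, to C6 and to C7. New on the product side is the N2-C7 bond; the O5-C7 bond is gone. C3-O5 rises to a double bond, and C6-C4 rises to a double bond. N2-C6 drops to a single bond, and C4-C3 drops to a single bond. Neither molecule carries a formal charge. Each reaction energy is taken between the reactant and the product, each at its lowest located minimum; one set of geometries, optimised at B3LYP-D3(BJ)/def2-SVP, serves both levels; the energies are electronic, in the gas phase. At B3LYP-D3(BJ)/def2-SVP this step's reaction energy is -10.2 kcal/mol; at B3LYP-D3(BJ)/def2-TZVP it is -8.5 kcal/mol, a shift of +1.7 kcal/mol. Over 156 counted steps of this class, shifts run from +0.6 kcal/mol to +2.4 kcal/mol in eight cases of ten, with a median of +1.5 kcal/mol; among those counted, this step lies inside that span. For a further step in this class, the class's rule gives that step's reaction energy at B3LYP-D3(BJ)/def2-TZVP as the one at B3LYP-D3(BJ)/def2-SVP plus 1.5 kcal/mol, give or take 0.9 kcal/mol (how far that span reaches from its median); what the margin covers is the shift's spread among the counted steps, not the error of either level. Worked on this step, -10.2 kcal/mol plus 1.5 kcal/mol makes -8.7 kcal/mol; the calculation at B3LYP-D3(BJ)/def2-TZVP has -8.5 kcal/mol; the difference, 0.2 kcal/mol, is inside the margin.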